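Reading `CCC[CH2:3][S:9][S@@:6](C)=[O:2]>>CCC[CH:3]=[S:9].C[S:6][OH:2]` from the left, a propyl chain sits on C3 and a methyl group on S6. The step drawn here, read from left to right, is a syn elimination of a thiosulfinate over five centres, giving a thiocarbonyl compound and a sulfenic acid. The left side is one molecule. C3 carries two hydrogens, H3 being one of them, and its sulfur neighbour S9 is bonded to S6. S6 is the sulfur that bears the oxygen O2, drawn with a double bond, and it is drawn as a stereocentre; S9 has no oxygen on it. The right side is two molecules. One is the thiocarbonyl compound `CCC[CH:3]=[S:9]`, with S9 now at the end of the chain. The other is the sulfenic acid `C[S:6][OH:2]`, where O2 bears the former H3. Two bonds break, H3-C3 and S9-S6, and one forms, H3-O2. C3-S9 rises to a double bond. S6-O2 drops to a single bond. The stereocentre at S6 is gone on the product side. The class is one in which one molecule becomes two; the level is B3LYP-D3(BJ)/def2-SVP in the gas phase, for geometries and harmonic frequencies too; both reaction energies are taken between the separate, relaxed molecules of the two sides, the reactant side's energy being taken off the product side's; 298.15 K, every species an ideal gas at 1 atm. The correction of this step is -16.0 kcal/mol: its reaction energy is 17.3 kcal/mol in electronic energy and 1.3 kcal/mol in free energy. One molecule ends as two, so vibration has turned into free motion: the entropy term alone comes to -13.9 kcal/mol; beside the entropy term stands -2.1 kcal/mol of zero-point energy and thermal enthalpy. Class aside, over 8,144 computed steps in which one molecule becomes two, none larger than 24 non-hydrogen atoms, the median of the corrections is -15.1 kcal/mol and four in five fall between -17.1 kcal/mol and -13.3 kcal/mol; without a class to go by, the estimate is the electronic reaction energy less 15.1 kcal/mol, give or take 2.0 kcal/mol. That margin comes from the steps counted, most of which lose a small molecule, and does not hold for every class: many steps that split a molecule take off about 18 kcal/mol. Counting this class alone, 83 steps give a median correction of -14.2 kcal/mol, four in five between -15.4 kcal/mol and -13.5 kcal/mol; the step told here stands under that range. With the class known, take 14.2 kcal/mol off a further step's electronic reaction energy to get the one in free energy, with a margin of 1.2 kcal/mol, that range's farthest reach from its median; what the margin covers is the correction's spread, not the error of a reaction energy. On this step, by the count of molecules alone, 17.3 kcal/mol less 15.1 kcal/mol gives 2.2 kcal/mol, 0.9 kcal/mol from the computed 1.3 kcal/mol: inside the count's margin of 2.0 kcal/mol. By the class's rule the estimate is 17.3 kcal/mol less 14.2 kcal/mol, or 3.1 kcal/mol: a gap of 1.8 kcal/mol to the computed 1.3 kcal/mol, outside that rule's margin of 1.2 kcal/mol; the nearer estimate is the coarser one.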